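`O=[C:5]=[CH:9]F.CCOC[CH:1]=[O:4]>>CCOC[C@H:1]1[C@H:9](F)[C:5](=O)[O:4]1`

`O=[C:5]=[CH:9]Br.CCOC[CH:1]=[O:4]>>CCOC[C@H:1]1[C@H:9](Br)[C:5](=O)[O:4]1`

One class holds both reactions shown: taken from left to right as drawn, either one is a [2+2] cycloaddition of a ketene with a carbonyl compound to a beta-lactone.

Same in both: the aldehyde on the left-hand side, with C1 as its carbonyl carbon, O4 as its carbonyl oxygen and an ethoxymethyl chain on C1. Same bond changes too, so I note them once. The other left-hand molecule, in the fluoro member and in the bromo member alike, is a ketene: C5 is its middle carbon, bearing the terminal oxygen, and C9 is its end carbon, bearing one hydrogen and one halogen atom. Each right-hand side is one molecule with a four-membered ring. The ring runs C1, C9, C5, O4 and back to C1. New on the right: C9-C1 forms, and C5-O4 forms. On the left C9-C5 is a double bond; on the right it drops to a single bond. C1-O4 drops to a single bond as well. C1 and C9 are drawn with defined stereochemistry on the right. The one changed group is on C9: fluorine in the fluoro member, bromine in the bromo member. On the left-hand side it sits directly on C9, an atom whose bonds change. On the right-hand side it is still on C9, now a ring carbon bonded to C1 and C5.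

The same structures, optimised at B3LYP-D3(BJ)/def2-SVP, are used for both kinds of energy, and the harmonic frequencies come from that level; a difference of 1.0 kcal/mol or less is too close to call; above that, the lower reaction energy is the more negative or less positive one; either member's reaction energy is a difference between the separate, relaxed molecules of the two sides: right-hand side less left-hand side; the reaction energies compared come from the single level B3LYP-D3(BJ)/def2-SVP, for the gas phase; zero-point correction means adding, for each molecule, the energy that its harmonic vibrations keep at absolute zero.

The reaction energies in electronic energy are -46.2 kcal/mol (the fluoro member) and -39.3 kcal/mol (the bromo member): the fluoro member is lower in reaction energy by 6.9 kcal/mol.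

In the zero-point-corrected energy the reaction energy of the fluoro member is -40.7 kcal/mol and that of the bromo member -34.1 kcal/mol; the two differ by 6.6 kcal/mol, with the fluoro member the lower.

The difference, the bromo member's reaction energy less the fluoro member's, is what a formal exchange would cost or give: the bromo member's reaction forwards together with the fluoro member's backwards.

The shifts from electronic energy to the zero-point-corrected energy are +5.5 kcal/mol (the fluoro member) and +5.2 kcal/mol (the bromo member); that takes the difference from +6.9 kcal/mol to +6.6 kcal/mol: a change of 0.3 kcal/mol.

From 357 reactions of this class 461 pairs were formed and counted: a pair's difference changes by a median of 0.2 kcal/mol, against 4.8 kcal/mol for a reaction energy alone, both as sizes; in eight pairs out of ten the change is 0.4 kcal/mol or less; 393 pairs can be ranked in electronic energy, and in the zero-point-corrected energy the ranking is unchanged in 388, reversed in none and lost, as too close, in 5; this pair was itself counted for the class.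

If a further pair from the class is to be judged, estimate the difference in the zero-point-corrected energy by the one in electronic energy; eight times out of ten the two lie within 0.4 kcal/mol; the lower member stays the lower in 388 of 393 pairs that can be ranked; a difference changes by 0.2 kcal/mol in the median, a reaction energy on its own shifts by 4.8 kcal/mol: at least twice as much; the counts compare one setting with the other and give no verdict on the harmonic treatment.

The rule, applied to this pair, misses by 0.3 kcal/mol, within the 0.4 kcal/mol allowed; the fluoro member stays the lower member, in electronic energy and in the zero-point-corrected energy.

How often such an estimate holds was counted on some computed cases of the class; for further cases it may hold less often.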